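Student: In `C=[C:1](/[C:6](O)=[NH+:7]\[CH2-:3])[CH2:9]C>>C=[C:1]=[C:6](O)[NH:7][CH2:3][CH2:9]C`, which bonds change, how far has each come at the saddle point, and how high is the barrier?

Tutor: Let us look at the drawing and see what sits on the reacting atoms. In the reactant `C=[C:1](/[C:6](O)=[NH+:7]\[CH2-:3])[CH2:9]C`, C1 carries three things: a terminal methylene group through a double bond, the carbon C6, and the ethyl group through its methylene carbon C9. C6 bears a hydroxyl group and is drawn with a double bond to N7. N7 carries a hydrogen and a formal positive charge, and its other neighbour is C3, a methylene carbon drawn with a formal negative charge. In the product `C=[C:1]=[C:6](O)[NH:7][CH2:3][CH2:9]C` no formal charges are drawn. C9 is bonded to C3, so the nitrogen now carries a propyl chain, and C1 is the middle carbon of two cumulated double bonds.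

Setting the two drawings side by side gives the bookkeeping. C9-C1 breaks. C3-C9 forms. C6-C1 rises to a double bond, and C6-N7 drops to a single bond. The atoms C1, C6, N7, C3 and C9 make up a ring of five at the transition state, with C9 as the bridging member between the carbon it is bonded to in the reactant and the carbon it is bonded to in the product.

What would one say from the structures alone? A forecaster who saw no numbers reasoned that six electrons take part around the ring, so the barrier should stay within reach. It reasoned that quenching the two formal charges should give a strong driving force. The forecaster also argued that a carbon-carbon bond would have to be partly ruptured, and that this should keep the cost from being small. For the geometry it expected the breaking bond to be clearly stretched and the forming bond to be still long. The forecaster thought the breaking bond would have given up more order than the forming bond had taken on, so it expected the cleavage to be the further advanced.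

Now the saddle point itself. The calculation gives C9-C1 at 2.13 Å and C3-C9 at 2.25 Å at the transition state. On the breaking bond: the forecast of 2.10 Å for C9-C1 was 0.03 Å too short, which counts as a hit. On the forming bond: the forecast of 2.20 Å for C3-C9 was 0.05 Å too short, which counts as a hit.

Lengths alone do not say how far a bond has changed, and for that we turn to bond orders; charges are IAO charges and bond orders are Wiberg bond orders in the IAO basis, at B3LYP-D3(BJ)/def2-SVP on the data set's geometries. The calculation gives C9-C1 with a bond order of 0.46 at the transition state and C3-C9 with a bond order of 0.44. Expressed as shares of the change between reactant and product: C9-C1 has made 54% of its change in bond order, and C3-C9 has made 44% of its change in bond order. On the two compared: the blind forecast that C9-C1 would be further along than C3-C9 at the transition state has the numbers leaning in its favour: they put C9-C1 ahead, though not by enough on every measure for a firm call. The backbone of the ring takes part as well, and the calculation gives C6-C1 with a bond order of 1.45 at the transition state and C3-N7 with a bond order of 1.22. As for which side the saddle point looks like, on average the two forming and breaking bonds stand at 49% of their change in bond order, and the transition state is central.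

Only now does the question of height come up. A word on conventions: what follows is electronic energy at B3LYP-D3/TZVP in the gas phase wherever nothing else is named, with each barrier counted from the reactant as the data set optimised it on its own. The energies are the RGD1 data set's own, at B3LYP-D3/TZVP; the set assigned the saddle point to this reaction with a trained classifier and reports no path followed from it at a DFT level; bond orders and charges are ours, at B3LYP-D3(BJ)/def2-SVP on the data set's geometries. The data set lists this step in the opposite direction: the side told here as the reactant is the one that it lists as the product, and the barrier told here is counted from the data set's own energies of the saddle point and of that side.

For the climb the calculation gives a barrier in electronic energy at B3LYP-D3/TZVP in the gas phase (above the reactant as the data set optimised it on its own) that comes to 55.1 kcal/mol. On that height: the blind forecast of 30.0 kcal/mol for the barrier in electronic energy at B3LYP-D3/TZVP in the gas phase (above the reactant as the data set optimised it on its own) was 25.1 kcal/mol too low. For the two sides compared, the calculation gives a reaction energy in electronic energy at B3LYP-D3/TZVP in the gas phase (between the molecules of the two sides, each as the data set optimised it on its own) that comes to -11.8 kcal/mol. For the way back, the calculation gives a 66.8 kcal/mol reverse barrier in electronic energy at B3LYP-D3/TZVP in the gas phase (above the product as the data set optimised it on its own).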